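Here is the problem as it is set. Take the step `O[C:4]1([OH:5])NCC[CH2:9]1>>O[C:4](NCC[CH3:9])=[O:5]`, in which the ring of `OC1(O)CCCN1` opens to the single product `CCCNC(=O)O`. How high is the barrier, and what kind of transition state does the step have on the scale from reactant-like to product-like? For the convention, the level is B3LYP-D3/TZVP in the gas phase and the energies are given in electronic energy, unless something else is named; a barrier is counted from the reactant as the data set optimised it on its own. The RGD1 data set gives the energies, at B3LYP-D3/TZVP; ours, on the set's geometries, are the bond orders and charges, at B3LYP-D3(BJ)/def2-SVP; the set assigned the saddle point to this reaction with a trained classifier, and it reports no path followed from it at a DFT level. The data set lists this step in the opposite direction: the side told here as the reactant is the one that it lists as the product, and the barrier told here is counted from the data set's own energies of the saddle point and of that side.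

Now the solution, and you begin with the drawings. In the reactant C4 is a ring carbon that carries two hydroxyl groups, the ring nitrogen and the ring methylene C9. One of the hydroxyl groups is O5 with its hydrogen H5. In the product the ring is gone, C9 sits at the tip of an open chain as a methyl group, and C4 is a carboxyl carbon bonded to nitrogen.

Which bonds change? C4-C9 breaks. O5-H5 breaks. C9-H5 forms. C4-O5 rises to a double bond. Which atoms have to meet? H5 has to reach C9, and the two are linked through O5 and C4, so the reacting atoms C4, O5, H5 and C9 form a ring of four.

What would you say of the barrier with nothing but the drawings? The forecaster reasoned that a hydrogen shift in a ring of four is costly, because the orbitals were thought to align poorly and the hydrogen would sit away from both partners. It also thought that the nitrogen and the second hydroxyl group on C4 should stabilise the emerging carbonyl group, and that the opening of the ring should help as well. The barrier was expected to be high even so.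

For the climb the calculation gives a barrier in electronic energy at B3LYP-D3/TZVP in the gas phase (above the reactant as the data set optimised it on its own) that comes to 59.2 kcal/mol. On the barrier: the blind forecast of 65.0 kcal/mol for the barrier in electronic energy at B3LYP-D3/TZVP in the gas phase (above the reactant as the data set optimised it on its own) was 5.8 kcal/mol too high. Across the two sides the calculation gives a reaction energy in electronic energy at B3LYP-D3/TZVP in the gas phase (between the molecules of the two sides, each as the data set optimised it on its own) that comes to -26.6 kcal/mol. The way back has a reverse barrier of 85.8 kcal/mol in electronic energy at B3LYP-D3/TZVP in the gas phase (above the product as the data set optimised it on its own).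

Next question: where is the hydrogen at the saddle point? The forecaster argued that the carbon-carbon bond is the weakest link and that its cleavage should drive the event. It expected the hydrogen to be somewhat beyond the middle of its transfer, with the bond to oxygen clearly stretched and the contact to carbon well developed.

The saddle point shows 2.44 Å for C4-C9 and 1.08 Å for O5-H5 and 1.70 Å for C9-H5 at the transition state. On the bond from oxygen to hydrogen: the forecast of 1.25 Å for O5-H5 was 0.17 Å too long. On the bond from carbon to hydrogen: the forecast of 1.45 Å for C9-H5 was 0.25 Å too short.

How far has each bond changed? You need a measure for that: by bond order is meant the Wiberg bond order in the IAO basis, by charge the IAO charge, at B3LYP-D3(BJ)/def2-SVP on the data set's geometries. On the ring bond: C4-C9 has made 77% of its change in bond order at the transition state. On the two bonds to hydrogen: O5-H5 has made 37% of its change in bond order, and C9-H5 has made 26% of its change in bond order. Set the ring bond beside each of them: C4-C9 is further along than O5-H5 at the transition state, and at the transition state, C9-H5 is less advanced than C4-C9. The carbon-oxygen bond appears as C4-O5 with a bond order of 1.13 at the transition state.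

Where does the charge sit in this ring of four? The calculation gives -0.63 e on C9 and 0.32 e on H5, and next to them 0.59 e on C4.

And the kind of transition state? As an overall measure, on average the three forming and breaking bonds stand at 47% of their change in bond order.

The answer: a barrier of 59.2 kcal/mol in electronic energy at B3LYP-D3/TZVP in the gas phase (above the reactant as the data set optimised it on its own); a central transition state.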